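`C[C@]1(C=O)C[C@@H:9]2[C:2](=O)[O:8][C@H:6]1[CH:7]=[CH:1]2`

Two bonds have to be broken, C9-C2 and C6-O8, and no atoms that stand apart in the reactant become bonded, in the reaction `C[C@]1(C=O)C[C@@H:9]2[C:2](=O)[O:8][C@H:6]1[CH:7]=[CH:1]2>>O=[C:2]=[O:8].C[C@]1(C=O)C[CH:9]=[CH:1][CH:7]=[CH:6]1`. The step drawn here, read from left to right, is a retro-Diels-Alder loss of carbon dioxide from the bicyclic adduct of a 2-pyrone and an alkene. The reactant is a bicycle with C9 and C6 as its bridgehead carbons, each carrying one hydrogen. Three bridges join them. One is the lactone link: C2 bears the carbonyl oxygen and is bonded to C9, while O8 is bonded to C2 and C6. The second is the alkene pair C1 and C7, with C1 on C9 and C7 on C6. The third has a methylene group on C9 and, on C6, a ring carbon bearing a methyl and a formyl group. Breaking C9-C2 and C6-O8 frees C2 and O8 as carbon dioxide, where O8-C2 rises to a double bond. In the six-carbon ring of the diene, C9-C1 and C7-C6 each rise to a double bond, and C1-C7 drops to a single bond. C9 and C6, stereocentres in the reactant, are alkene carbons in the product.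

A barrier is counted from the reactant at its lowest located minimum; the level is B3LYP-D3(BJ)/def2-SVP throughout, and the kind of energy is electronic; no structure was relaxed in a solvent model: each such model acts on the gas-phase geometries as they are. The barrier of this step is 32.3 kcal/mol in the gas phase, 31.4 kcal/mol in a conductor-like polarizable continuum model of toluene: a change of -0.9 kcal/mol. Taking the 400 counted steps of the class together, the barrier shifts by a median of -0.9 kcal/mol, in eight of ten steps by -1.2 kcal/mol to -0.3 kcal/mol; this step is one of the counted; it lies within that span. When a further step of the class is taken up, to get the barrier in the conductor-like model of toluene, take 0.9 kcal/mol off the one in the gas phase, plus or minus 0.6 kcal/mol (so far does the span reach from its median); the margin tells how well the one medium's barrier can stand in for the other's, nothing on the continuum model's accuracy; at 0.6 kcal/mol the margin is over half of the median's 0.9 kcal/mol: the rule says which way the barrier shifts rather than how far. Put to this step, the rule gives 32.3 kcal/mol less 0.9 kcal/mol, or 31.4 kcal/mol: to the tenth the barrier computed in the conductor-like model of toluene; had nothing been taken off, 0.9 kcal/mol would lie between the two. On the same geometries the more reliable ωB97M-V/def2-TZVP gives this step a gas-phase barrier of 39.6 kcal/mol.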